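`COC(=O)[CH:5]=[N+:1]=[N-:6].C[C:9]#[C:7]Br>>COC(=O)[C@@H:5]1[N:1]=[N:6][C:7](Br)=[C:9]1C`

`CN(C)C(=O)[CH:5]=[N+:1]=[N-:6].C[C:9]#[C:7]Br>>CN(C)C(=O)[C@H:5]1[N:1]=[N:6][C:7](Br)=[C:9]1C`

The two reactions drawn here belong to one class: read from left to right, each is a 1,3-dipolar cycloaddition of a diazo compound to an alkyne.

One change separates the two structures: the group on C5. In the methoxycarbonyl member it is a methyl ester, and in the dimethylcarbamoyl member it is a dimethylamide, so the carbonyl carbon carries a methoxy oxygen in the first and a dimethylamino nitrogen in the second. That carbonyl carbon is bonded directly to C5, and C5 gains a bond in the reaction, so the changed group sits on a reacting atom.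

Each diazo compound has the same core: C5 carries one hydrogen and the carbonyl group, N1 is the central nitrogen with the formal plus charge, and N6 is the terminal nitrogen with the formal minus charge. The partner is the same bromoalkyne in both members, with bromine on C7 and a methyl group on C9.

In both members, C5-C9 forms and N6-C7 forms, and no bond is drawn as breaking outright. C5-N1 drops to a single bond, and C9-C7 drops to a double bond.

Each product is a five-membered ring of C5, N1, N6, C7 and C9. The bromine and the methyl group stay where they were, and C5 is now a ring carbon, drawn with one configuration.

Each structure is the one optimised at B3LYP-D3(BJ)/def2-SVP, whatever the level of its energy; at 1.0 kcal/mol or less a gap counts as too close to call; the numbers compared are electronic energies in the gas phase; both members' barriers are counted from the separated molecules.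

At M06-2X/def2-TZVP the barrier is 23.0 kcal/mol for the methoxycarbonyl member and 24.9 kcal/mol for the dimethylcarbamoyl member; the methoxycarbonyl member's is the lower by 1.9 kcal/mol.

At ωB97M-V/def2-TZVP, the methoxycarbonyl member has a barrier of 20.7 kcal/mol and the dimethylcarbamoyl member one of 22.8 kcal/mol, a gap of 2.1 kcal/mol with the methoxycarbonyl member as the lower.

With the change of level the methoxycarbonyl member's barrier moves by -2.3 kcal/mol and the dimethylcarbamoyl member's by -2.1 kcal/mol; the gap, the dimethylcarbamoyl member's barrier less the methoxycarbonyl member's, goes from +1.9 kcal/mol to +2.1 kcal/mol: a move of 0.2 kcal/mol.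

Among 329 counted pairs that 315 reactions of the class form, a single barrier moves by a median of 1.7 kcal/mol, the gap of a pair by a median of 0.2 kcal/mol, signs left aside; eight of ten gaps keep within 0.5 kcal/mol; where the gap is called at M06-2X/def2-TZVP, in 252 pairs, the order holds at ωB97M-V/def2-TZVP in 239, turns in none and is too close to call in 13; this pair is one of those counted.

If a further pair of this class is in question, what the gap is at M06-2X/def2-TZVP serves as the estimate at ωB97M-V/def2-TZVP, and 0.5 kcal/mol is what eight of ten keep within; the barriers themselves move at least twice as far: 1.7 kcal/mol in the median against 0.2 kcal/mol; the 0.5 kcal/mol comes from the spread of the gaps' moves and holds nothing of the error of either level.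

The gap of this pair moves by 0.2 kcal/mol, which lies within the 0.5 kcal/mol of eight in ten; the pair's order holds: the methoxycarbonyl member has the lower barrier at M06-2X/def2-TZVP and at ωB97M-V/def2-TZVP.

How often such an estimate holds was counted on some computed cases of the class; for further cases it may hold less often.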